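What has to change for `[CH2:1]=[CH:8][CH:6]=[CH2:5]` and `[CH2:3]=[C:4](C)C(C)=O` to become `CC(=O)[C@:4]1(C)[CH2:5][CH:6]=[CH:8][CH2:1][CH2:3]1`? Two bonds form: C1-C3 is a new bond, and C5-C4 is a new bond. Inside the four-carbon partner, C8-C6 rises to a double bond, while C1-C8 drops to a single bond and C6-C5 drops to a single bond. In the other partner, C3-C4 drops to a single bond. C4 carries both the methyl group and the acetyl group, and it ends as a ring carbon with four carbon neighbours. The product as drawn holds a ring of six carbons.

At the saddle point the reacting atoms form a ring of six atoms, the approach is exo and the four-carbon partner is s-cis. That saddle point and the minima on both sides were optimised at B3LYP-D3(BJ)/def2-SVP; the remaining levels are single points on those geometries.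

How high is the barrier, and how does the answer depend on the level that is asked? A convention comes before any number: energies are given in electronic energy at B3LYP-D3(BJ)/def2-SVP in the gas phase, unless something else is named, and a barrier is counted from the separated molecules. The optimisation's own level yields a barrier of 12.6 kcal/mol in electronic energy above the separated molecules at B3LYP-D3(BJ)/def2-SVP in the gas phase. And where does the product lie? The same calculation finds a -42.7 kcal/mol reaction energy in electronic energy between the separate, relaxed molecules of the two sides at B3LYP-D3(BJ)/def2-SVP in the gas phase.

What part of that barrier belongs to the dispersion term? Here at B3LYP-D3(BJ)/def2-SVP, in electronic energy, the D3(BJ) dispersion term lowers the barrier, counted from the separated molecules, by 10.0 kcal/mol. On the same geometries, the next level in line has a barrier of 22.6 kcal/mol in electronic energy above the separated molecules at B3LYP/def2-SVP//B3LYP-D3(BJ)/def2-SVP in the gas phase.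

What does the other basis set give with the same plain functional? The answer is a barrier of 22.0 kcal/mol in electronic energy above the separated molecules at B3LYP/6-31G(d)//B3LYP-D3(BJ)/def2-SVP in the gas phase, and going from B3LYP-D3(BJ)/def2-SVP to B3LYP/6-31G(d)//B3LYP-D3(BJ)/def2-SVP, in electronic energy in the gas phase, raises the barrier, counted from the separated molecules, by 9.4 kcal/mol.

Next in line is a level with a different functional and basis set. It comes out with a barrier of 13.4 kcal/mol in electronic energy above the separated molecules at PBE0-D3(BJ)/def2-TZVP//B3LYP-D3(BJ)/def2-SVP in the gas phase. Against the starting level, going from B3LYP-D3(BJ)/def2-SVP to PBE0-D3(BJ)/def2-TZVP//B3LYP-D3(BJ)/def2-SVP, in electronic energy in the gas phase, moves the barrier, counted from the separated molecules, by 0.8 kcal/mol, which counts as about the same. Its product side shows a -46.7 kcal/mol reaction energy in electronic energy between the separate, relaxed molecules of the two sides at PBE0-D3(BJ)/def2-TZVP//B3LYP-D3(BJ)/def2-SVP in the gas phase.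

Two levels remain to be asked. For one of them, going from B3LYP-D3(BJ)/def2-SVP to ωB97X-D/6-311+G(d,p)//B3LYP-D3(BJ)/def2-SVP, in electronic energy in the gas phase, raises the barrier, counted from the separated molecules, by 5.7 kcal/mol. For the other, going from B3LYP-D3(BJ)/def2-SVP to ωB97M-V/def2-TZVP//B3LYP-D3(BJ)/def2-SVP, in electronic energy in the gas phase, raises the barrier, counted from the separated molecules, by 6.9 kcal/mol.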